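Study notes, start with what stands where. The reactant is `CC(C)c1ccc(-c2noc(=O)o2)cc1`: a benzene ring carrying an isopropyl group and, para to it, a five-membered heterocycle. Nothing at the isopropyl group carries a label, and none of its bonds changes. The whole step, with labels, is `CC(C)c1cc[c:8](-[c:7]2[n:6][o:9][c:2](=O)[o:4]2)cc1>>CC(C)c1cc[c:8]([N:6]=[C:7]=[O:4])cc1.O=[C:2]=[O:9]`.

Now the heterocycle, atom by atom. C8 is the arene carbon, and its bond outward goes to C7. C7 is double-bonded to N6 and singly bonded to O4. N6 continues to O9, O9 to C2, and C2 closes back onto O4. C2 also holds a carbonyl oxygen outside the ring, so C2 has three oxygens around it. N6 has just two neighbours, C7 and O9, and there is no hydrogen anywhere on the heterocycle.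

Next, compare the two ends of the arrow. On the right, the arene carbon C8 is bonded to N6, and N6 is bonded to C7, which carries O4. So C8-N6 forms and C8-C7 breaks: the aryl group shifts from C7 onto the neighbouring nitrogen. The chain N6, C7, O4 stays connected and becomes the isocyanate. N6-O9 breaks and C2-O4 breaks, so the heterocycle is opened in two places. C2 departs with O9 and its carbonyl oxygen as carbon dioxide. C7-O4 rises to a double bond, and O9-C2 rises to a double bond.

Count for the record: one bond forms and three break, and the aryl migration and the ring opening belong to the same step. A single saddle point lies between the reactant and the two products.

Energies are electronic, at B3LYP-D3(BJ)/def2-SVP; the barrier is counted from the minimum at the reactant end of the path; each number in a solvent rests on single points at the gas-phase geometries and is set against the gas phase; 0.5 kcal/mol or less counts as about the same.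

For this saddle point the calculation finds a barrier of 41.9 kcal/mol in the gas phase.

Acetonitrile lowers the barrier by 1.0 kcal/mol in the conductor-like model and lowers it by 1.2 kcal/mol in SMD.

Toluene lowers the barrier by 0.5 kcal/mol in the conductor-like model and lowers it by 0.5 kcal/mol in SMD: both count as about the same as in the gas phase.

Acetonitrile and toluene leave the barrier about where the other does, 0.5 kcal/mol apart, both in the conductor-like model.

Charges are IAO charges.

The labelled atoms are, as drawn, the arene carbon C8 and the heterocycle atoms C7, N6, O9, C2 and O4: at them C8-N6 forms, C8-C7, N6-O9 and C2-O4 break, and C7-O4 and O9-C2 rise to double bonds.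

The labelled atoms bear 0.35 e more charge, whatever its sign, at the transition state than at the reactant end of the path.

In every 100 steps computed alike whose labelled atoms bear over 0.10 e more charge, signs aside, at the transition state, acetonitrile in the conductor-like model lowers the barrier in 64, raises it in 16 and leaves it about the same in 20: this step belongs to the 64 with the lower barrier; in SMD acetonitrile lowers this step's barrier.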